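Start at the reactant end, before any bond has started to change, with the amide `CCNC(C)=O`: a carbonyl carbon bearing a methyl group, joined to a nitrogen that bears an ethyl group. The whole step, with labels on the reacting atoms, is `C[C:8](=O)[NH:4][CH2:1]C>>[H]/[N:4]=[CH:1]/C.C[CH:8]=O`.

In those labels, C8 is the carbonyl carbon and N4 is the amide nitrogen, which carries one hydrogen of its own. C1 is the ethyl carbon bonded to N4, and H1 is one of the two hydrogens on C1. One molecule gives two: the imine `[H]/[N:4]=[CH:1]/C`, which keeps N4 and C1, and acetaldehyde `C[CH:8]=O`, which keeps C8 with its oxygen and its methyl group and picks up H1.

Count what has to happen. H1 leaves C1 and ends up on C8, so C8-H1 forms and C1-H1 breaks. N4-C8, the amide bond itself, breaks too. C1-N4 rises to a double bond. That makes one bond formed and two broken, and the carbonyl on C8 stays a carbonyl on both sides. In the calculation, the reacting atoms at the transition state form a ring of four atoms: C1, N4, C8 and H1.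

A chemist reading this step has some plain questions. Where along the path does the transition state lie? How high is it? And do C1-H1 and C8-H1 change together, or one after the other?

Three bonds carry the story from here: C1-H1, C8-H1 and N4-C8. As for the energies, barriers are counted from the minimum at the reactant end of the path; unless something else is named they are given in electronic energy, in the gas phase, at B3LYP-D3(BJ)/def2-SVP. As for the bonds, charges are IAO charges and bond orders are Wiberg bond orders in the IAO basis.

Begin with where H1 stands relative to its two carbons, and with the amide bond: at 2% of the stretch of the path in which the bonds change the electronic energy at B3LYP-D3(BJ)/def2-SVP in the gas phase is 23.3 kcal/mol above the minimum at the reactant end of the path, with C8-H1 at 2.21 Å (bond order 0.00), C1-H1 at 1.11 Å (0.93), N4-C8 at 1.44 Å (1.02).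

Now move on to the transition state. Where does it lie? The transition state lies at 56% of the stretch of the path in which the bonds change. Look again at the same hydrogen and the same amide bond there: at 56% of the stretch of the path in which the bonds change the electronic energy at B3LYP-D3(BJ)/def2-SVP in the gas phase is 87.7 kcal/mol above the minimum at the reactant end of the path, with C8-H1 at 1.30 Å (bond order 0.56), C1-H1 at 1.63 Å (0.25), N4-C8 at 1.71 Å (0.61).

The point at 56% of that stretch is not the path's end: its energy stands 52.3 kcal/mol above the minimum at the product end of the path. The step has a reaction energy in electronic energy between the minima at the two ends of the path at B3LYP-D3(BJ)/def2-SVP in the gas phase that comes to 35.4 kcal/mol.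

How high is the wall that the amide has to get over? The climb comes out as a barrier of 87.7 kcal/mol in electronic energy above the minimum at the reactant end of the path at B3LYP-D3(BJ)/def2-SVP in the gas phase. Right beside it stands a barrier of 88.2 kcal/mol in electronic energy above the minimum at the reactant end of the path at ωB97M-V/def2-TZVP//B3LYP-D3(BJ)/def2-SVP in the gas phase.

Where does the transition state sit between the two ends, going by the bonds? Judged by how far the bond changes have come, the transition state is late. Comparing the amide bond with the bond that H1 leaves, at the transition state, N4-C8 is less advanced than C1-H1. For the amide bond taken alone, N4-C8 is half changed at 56% of the stretch of the path in which the bonds change.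

That leaves the hydrogen that moves from one carbon to the other. C1-H1 is half changed at 48% of that stretch, and C8-H1 is half changed at 52% of that stretch. So the last question gets its answer from the calculation: along the path C1-H1 and C8-H1 change together.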